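Let us put the reaction on the board: `C=CC[N:1]=[N+:4]=[N-:3].COCC[C:7]#[CH:6]>>C=CC[n:1]1[n:4][n:3][c:7](CCOC)[cH:6]1`. The azide `C=CC[N:1]=[N+:4]=[N-:3]` carries its allyl group on N1, and it is the same in both members. The alkyne has a hydrogen on the terminal carbon C6 and a chain on C7. Two bonds form, N1-C6 and N3-C7, and we end with a triazole ring.

Now we change one thing, out on the chain. In the methoxymethyl member, `[CH:6]#[C:7]CCOC`, two methylenes lead from C7 to a methyl ether. In the trifluoromethoxy member, `[CH:6]#[C:7]COC(F)(F)F`, one methylene leads from C7 to the trifluoromethoxy group. C7 gains a bond, a methylene stands next to it in both members, and what differs lies further off.

What might we make of that from the drawing alone? The forecaster reasoned that neither chain would act through conjugation and that any influence would be inductive. It argued that azide additions should go faster when the alkyne is made electron-poor, because the filled azide orbital would then meet a lower empty alkyne orbital. The forecaster expected the trifluoromethoxy group to pull density from the triple bond across its one methylene, and it expected next to nothing from the ether of the other chain. The forecaster concluded that the trifluoromethoxy member would have the lower barrier, and it reasoned that the one saturated carbon in between would attenuate the gap.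

Unless something else is named, barriers are counted from the separated molecules and given in electronic energy, in the gas phase, at ωB97M-V/def2-TZVP//B3LYP-D3(BJ)/def2-SVP. On the direction, the blind forecast that the trifluoromethoxy member would have the lower barrier holds: the barrier in electronic energy above the separated molecules at ωB97M-V/def2-TZVP//B3LYP-D3(BJ)/def2-SVP in the gas phase for the methoxymethyl member, 20.8 kcal/mol, is higher than that for the trifluoromethoxy member, 16.8 kcal/mol. The blind forecast of 1.5 kcal/mol for the gap by which the trifluoromethoxy member would lie below the other, both barriers taken in electronic energy above the separated molecules at ωB97M-V/def2-TZVP//B3LYP-D3(BJ)/def2-SVP in the gas phase, came out 2.5 kcal/mol too small. In the calculation, the barrier in electronic energy above the separated molecules at ωB97M-V/def2-TZVP//B3LYP-D3(BJ)/def2-SVP in the gas phase of the methoxymethyl member lies 4.0 kcal/mol above that of the trifluoromethoxy member.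

Let us look at the two transition states, one bond at a time. Charges are IAO charges and bond orders are Wiberg bond orders in the IAO basis, at B3LYP-D3(BJ)/def2-SVP. The chain hangs on C7. We begin with the bond that C7 makes: N3-C7 at the transition state of the methoxymethyl member, 2.20 Å, is shorter than that bond at the transition state of the trifluoromethoxy member, 2.24 Å. Turning to N1-C6 and the two end nitrogens, the two members are about the same in the N1-C6 distance, the charge on N1 and the charge on N3, all at the transition state.

We now set the two new bonds side by side within each member. N1-C6 at the transition state of the methoxymethyl member, 2.18 Å, and N3-C7, 2.20 Å, are about the same, and N1-C6 and N3-C7 are about equally far along at the transition state of the methoxymethyl member. N1-C6 at the transition state of the trifluoromethoxy member, 2.15 Å, is shorter than N3-C7, 2.24 Å, and at the transition state of the trifluoromethoxy member, N1-C6 and N3-C7 are about equally far along. Along the path as a whole, the transition state is early in both members.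

Next we write the charges beside the two alkyne carbons. For the terminal one, the charge on C6 at the transition state of the trifluoromethoxy member, -0.17 e, is more positive than that at the transition state of the methoxymethyl member, -0.20 e. For the one bearing the chain, the charge on C7 at the transition state of the trifluoromethoxy member, -0.07 e, is more negative than that at the transition state of the methoxymethyl member, -0.04 e.

The step ends in the ring `C=CCn1cc(CCOC)nn1` and its counterpart `C=CCn1cc(COC(F)(F)F)nn1`. The reaction energy in electronic energy between the separate, relaxed molecules of the two sides at ωB97M-V/def2-TZVP//B3LYP-D3(BJ)/def2-SVP in the gas phase for the methoxymethyl member, -75.9 kcal/mol, is higher than that for the trifluoromethoxy member, -78.2 kcal/mol. We add a second pair of barriers to the board, and the barrier in electronic energy above the separated molecules at B3LYP-D3(BJ)/def2-SVP in the gas phase for the trifluoromethoxy member, 10.8 kcal/mol, is lower than that for the methoxymethyl member, 14.5 kcal/mol.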